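Question: for the addition of `[O-:1][N+:3]#[C:4]c1cccc(Cl)c1` to `[CH2:2]=[C:6](C)C`, what number is meant by "the barrier", and how does it depend on the way it is quoted?

Read the structures as drawn. C4 of the nitrile oxide carries the chlorophenyl ring and is joined through N3 to the terminal oxygen O1, which bears the formal negative charge. In the alkene, C2 is a bare methylene end, while C6 carries two methyl groups. C4-C2 forms and O1-C6 forms in the same step, and the product `CC1(C)CC(c2cccc(Cl)c2)=NO1` holds a ring of five atoms with both methyl groups next to the ring oxygen.

The forecaster reasoned that the chlorine on the aryl ring should make the dipole a somewhat keener partner for this alkene. It expected the bending of the linear dipole and the two methyl groups near the incoming oxygen to cost some energy in return. Weighing these, the forecaster concluded that the climb would come out ordinary for such an addition. For the reaction energy, the forecaster argued that two pi bonds would be exchanged for two sigma bonds and that an unstable dipole would be used up, so that much energy should be released.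

Now the convention: what follows is electronic energy at ωB97M-V/def2-TZVP on geometries from B3LYP-D3(BJ)/def2-SVP in the gas phase wherever nothing else is named, with each barrier counted from the separated molecules. The saddle point then lies at a barrier in electronic energy above the separated molecules at ωB97M-V/def2-TZVP//B3LYP-D3(BJ)/def2-SVP in the gas phase that comes to 12.7 kcal/mol. On the height of this climb, the blind forecast of 12.0 kcal/mol for the barrier in electronic energy above the separated molecules at ωB97M-V/def2-TZVP//B3LYP-D3(BJ)/def2-SVP in the gas phase was 0.7 kcal/mol too low, which counts as a hit. The product side sits at a reaction energy of -53.3 kcal/mol in electronic energy between the separate, relaxed molecules of the two sides at ωB97M-V/def2-TZVP//B3LYP-D3(BJ)/def2-SVP in the gas phase. The blind forecast of -48.0 kcal/mol for the reaction energy in electronic energy between the separate, relaxed molecules of the two sides at ωB97M-V/def2-TZVP//B3LYP-D3(BJ)/def2-SVP in the gas phase was 5.3 kcal/mol too high.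

Next, the kind of energy. Zero-point energy is the vibrational energy that a molecule keeps even in its lowest state. Including it, going from electronic energy to electronic energy with zero-point energy at B3LYP-D3(BJ)/def2-SVP in the gas phase moves the barrier, counted from the separated molecules, by 0.7 kcal/mol, which counts as about the same. One kind further, going from electronic energy to enthalpy at B3LYP-D3(BJ)/def2-SVP in the gas phase moves the barrier, counted from the separated molecules, by 0.4 kcal/mol, which counts as about the same. With the harmonic free energy, going from electronic energy to free energy (harmonic, 1 atm) at B3LYP-D3(BJ)/def2-SVP in the gas phase raises the barrier, counted from the separated molecules, by 12.7 kcal/mol. Treating the low modes separately, going from electronic energy to free energy (low modes after Grimme, 1 atm) at B3LYP-D3(BJ)/def2-SVP in the gas phase raises the barrier, counted from the separated molecules, by 13.4 kcal/mol.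

Then the level of theory, on unchanged geometries: the barrier in electronic energy above the separated molecules in the gas phase, always with the saddle point and the minima on both sides as optimised at B3LYP-D3(BJ)/def2-SVP, comes to 7.7 kcal/mol at B3LYP-D3(BJ)/def2-SVP, 10.6 kcal/mol at B3LYP-D3(BJ)/def2-TZVP, 10.6 kcal/mol at PBE0-D3(BJ)/def2-TZVP, 14.6 kcal/mol at ωB97X-D/def2-TZVP and 12.7 kcal/mol at ωB97M-V/def2-TZVP. Against the geometry's own level, going from B3LYP-D3(BJ)/def2-SVP to B3LYP-D3(BJ)/def2-TZVP//B3LYP-D3(BJ)/def2-SVP, in electronic energy in the gas phase, raises the barrier, counted from the separated molecules, by 2.9 kcal/mol, and going from B3LYP-D3(BJ)/def2-SVP to ωB97X-D/def2-TZVP//B3LYP-D3(BJ)/def2-SVP, in electronic energy in the gas phase, raises the barrier, counted from the separated molecules, by 6.9 kcal/mol.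

A quotation that carries the thermal terms and the other standard state is a barrier in free energy (low modes after Grimme, 1 M) above the separated molecules at ωB97M-V/def2-TZVP//B3LYP-D3(BJ)/def2-SVP in the gas phase that comes to 24.2 kcal/mol.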